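How do I read the step `CO/[C:5]([CH:7]=[CH2:1])=[CH:8]\CCC/[CH:9]=[CH:6]/C(F)(F)F>>CO[C:5]1=[CH:7][CH2:1][C@H:6](C(F)(F)F)[C@H:9]2CCC[C@@H:8]12`, and how far does its barrier depend on the kind of calculation?

Take the reactant atom by atom, beginning with the groups on and next to the reacting atoms. C5 bears a methoxy group and is an inner atom of a four-carbon diene, which runs C1, C7, C5, C8. C1 is a terminal methylene carbon, and C7, which carries one hydrogen, joins C1 to C5. C8 is the other end of the diene, and it carries one hydrogen and a tether of three methylene groups. That tether ends at C9, which carries one hydrogen and is double-bonded to C6. C6 carries one hydrogen and a trifluoromethyl group. The reactant contains no ring, and diene and alkene belong to one molecule.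

The step drawn here, read from left to right, is an intramolecular Diels-Alder reaction.

Now for the bonds, in the same step. Two bonds form: C1-C6 joins one end of the diene to the carbon bearing the trifluoromethyl group, and C8-C9 joins the other end to the carbon bearing the tether. C1-C7, C5-C8 and C6-C9 each drop to a single bond, and C7-C5 rises to a double bond.

The product `CO[C:5]1=[CH:7][CH2:1][C@H:6](C(F)(F)F)[C@H:9]2CCC[C@@H:8]12` has two new rings sharing C8-C9: a six-membered ring of C5, C7, C1, C6, C9 and C8, and a five-membered ring closed by the tether. The methoxy group stays on C5, now an end of the one double bond in the product, and C6, C9 and C8 are drawn as stereocentres.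

Electronic energies in the gas phase, barriers from the reactant at its lowest located minimum; both levels on geometries from B3LYP-D3(BJ)/def2-SVP. The barrier of this step: 19.8 kcal/mol at B3LYP-D3(BJ)/def2-SVP; 24.0 kcal/mol at ωB97M-V/def2-TZVP; the move, +4.2 kcal/mol. Eight of ten of the 329 steps of its class computed alike show a move between +4.1 kcal/mol and +6.1 kcal/mol, with a median of +5.0 kcal/mol: this step lies inside that span. What to allow for on a next step of this class computed alike: 1.1 kcal/mol around the barrier at B3LYP-D3(BJ)/def2-SVP with the class's median added, as in eight of ten or more of these steps. On this step itself 19.8 kcal/mol with the median added gives 24.8 kcal/mol, 0.8 kcal/mol from the 24.0 kcal/mol at ωB97M-V/def2-TZVP: within that allowance.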